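I start with the drawing. The sulfine is `CC(C)/[CH:8]=[S+:9]/[O-:4]`. An isopropyl group sits on C8, C8 is double-bonded to S9, and S9 bears O4. S9 carries the positive charge and O4 the negative one. The partner is `FC(F)(F)C[C:1]#[CH:6]`, a terminal alkyne. C6 holds a hydrogen. C1 holds a methylene group, and that methylene carries the trifluoromethyl group.

The sulfine offers C8 and O4 as its outer atoms, with S9 between them. The alkyne offers C1 and C6. Each outer atom takes one alkyne carbon, so I count two pairings, and I write both down.

One pairing joins C8 to C1 and O4 to C6: `CC(C)/[CH:8]=[S+:9]/[O-:4].FC(F)(F)C[C:1]#[CH:6]>>CC(C)[C@H:8]1[S:9][O:4][CH:6]=[C:1]1CC(F)(F)F`. The substituted carbon at carbon path: this sulfine has two forms, and this step starts from the one with the larger group on carbon across from the oxygen; its barrier and reaction energy count from that form alone. The other pairing joins C8 to C6 and O4 to C1: `CC(C)/[CH:8]=[S+:9]/[O-:4].FC(F)(F)C[C:1]#[CH:6]>>CC(C)[C@H:8]1[S:9][O:4][C:1](CC(F)(F)F)=[CH:6]1`. The substituted carbon at oxygen path: this sulfine has two forms, and this step starts from the one with the larger group on carbon across from the oxygen; its barrier and reaction energy count from that form alone.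

Either way two bonds form, and the product is a ring of five atoms: C8, S9, O4 and both alkyne carbons. Either way C8-S9 drops to a single bond. The triple bond between C1 and C6 ends as a double bond. In both products S9 stays bonded to C8 and O4. Neither pairing touches the isopropyl group or the trifluoromethyl group as drawn.

I keep what differs in view. C1, the carbon with the substituent, ends on C8 in one product and on O4 in the other. C6, the carbon with the hydrogen, takes the remaining partner.

I need one measure for the new bonds. By bond order is meant the Wiberg bond order in the IAO basis, at B3LYP-D3(BJ)/def2-SVP. Now my questions. How far have the new bonds come at each transition state? Do the two new bonds of a path keep pace? Which path has the smaller barrier, and by how much?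

I take the substituted carbon at carbon path and go to its saddle point. The optimised structure has 2.29 Å for C8-C1 and 2.09 Å for O4-C6 at the transition state of the substituted carbon at carbon path. Now the bond orders. On average the two forming bonds stand at 30% of their change in bond order. That is one path done.

I repeat this for the substituted carbon at oxygen path. Its saddle point has 2.15 Å for C8-C6 and 2.26 Å for O4-C1 at the transition state of the substituted carbon at oxygen path. I ask about the bond orders again. On average the two forming bonds stand at 30% of their change in bond order.

Now the heights of the two saddle points. What follows is electronic energy at ωB97M-V/def2-TZVP on geometries from B3LYP-D3(BJ)/def2-SVP in the gas phase, with each barrier counted from the separated molecules, wherever nothing else is named. How high does each path go? Set side by side in the calculation, from the substituted carbon at carbon path to the substituted carbon at oxygen path the barrier in electronic energy above the separated molecules at ωB97M-V/def2-TZVP//B3LYP-D3(BJ)/def2-SVP in the gas phase goes down by 3.0 kcal/mol, from 22.2 kcal/mol to 19.2 kcal/mol. On these two barriers, the substituted carbon at oxygen path is favoured over the substituted carbon at carbon path, of the paths computed.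

What sets the two saddle points apart? I go through it one question at a time. Where on the path do they stand? The transition state is early in both paths. How far have the forming bonds come, path against path? The mean share of their change in bond order that the two forming bonds have made at the transition state of the substituted carbon at carbon path, 30%, and that at the transition state of the substituted carbon at oxygen path, 30%, are about the same. I leave that one as it stands.

Do the two new bonds keep pace? The synchronicity at the transition state of the substituted carbon at carbon path, 0.96, is larger than that at the transition state of the substituted carbon at oxygen path, 0.78. I want that in terms of the named bonds. At the transition state of the substituted carbon at carbon path, C8-C1 and O4-C6 are about equally far along.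

What about the far ends of the two paths? I compare the two rings. The reaction energy in electronic energy between the separate, relaxed molecules of the two sides at ωB97M-V/def2-TZVP//B3LYP-D3(BJ)/def2-SVP in the gas phase on the substituted carbon at carbon path, -54.2 kcal/mol, and that on the substituted carbon at oxygen path, -55.0 kcal/mol, are about the same.

One more pair of barriers remains, and I set it down for comparison with the gap above. The barrier in electronic energy above the separated molecules at B3LYP-D3(BJ)/def2-SVP in the gas phase on the substituted carbon at carbon path, 11.6 kcal/mol, is higher than that on the substituted carbon at oxygen path, 8.9 kcal/mol.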